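Student: Where on its path does the saddle point of `[CH:6]#[N+:2][CH2-:8].COC(=O)[C:9]#[C:5]C(F)(F)F>>COC(=O)[C:9]1=[C:5](C(F)(F)F)[CH2:8][N:2]=[CH:6]1` lie, and how does that stand among steps of its kind?

Tutor: Start with the bonds that have to be made: C6-C9 and C8-C5, two new carbon-carbon bonds. Each joins an end of one molecule to an end of the other. The step drawn here, read from left to right, is a 1,3-dipolar cycloaddition of a nitrile ylide to an alkyne.

No bond breaks outright in this step as drawn. Let us go through the two molecules atom by atom, and then see what each new bond joins.

The ylide, `[CH:6]#[N+:2][CH2-:8]`, is a chain of three heavy atoms: C6, N2 and C8. C6 carries one hydrogen and is tied to N2 by a triple bond as drawn. N2 carries the formal positive charge and has no substituent beyond its two neighbours in the chain. C8 is a methylene end, with two hydrogens and the formal negative charge. The two ends of this chain, C6 and C8, are the atoms that take up the new bonds.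

The alkyne, `COC(=O)[C:9]#[C:5]C(F)(F)F`, has its triple bond between C9 and C5, and neither of these carbons bears a hydrogen. C9 carries the ester group, a methyl ester attached through its carbonyl carbon. C5 carries the trifluoromethyl group.

Now pair the ends. C6, with its one hydrogen, meets C9, the carbon bearing the ester group, and C6-C9 forms. C8, with its two hydrogens, meets C5, the carbon bearing the trifluoromethyl group, and C8-C5 forms. C9-C5, a triple bond as drawn, drops to a double bond.

The product, `COC(=O)[C:9]1=[C:5](C(F)(F)F)[CH2:8][N:2]=[CH:6]1`, is a five-membered ring of four carbons and one nitrogen. Going round it, we pass C9, C5, C8, N2 and C6, and return to C9. C8 is now a ring methylene between C5 and N2, and C6 keeps its hydrogen and is doubly bonded to N2 as drawn. Both substituents stay where they were, the ester group on C9 and the trifluoromethyl group on C5.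

Counted from the complex of the two partners, the energies are electronic, at B3LYP-D3(BJ)/def2-SVP in the gas phase; how far a bond has come is measured by the share made of its change in Wiberg bond order from end to end of the path. The step has a barrier of 3.2 kcal/mol and a reaction energy of -93.9 kcal/mol. The saddle point in numbers: C6-C9 2.55 Å (bond order 0.15) and C8-C5 2.46 Å (bond order 0.19). At the saddle point the two forming bonds have come 15% of their way on the mean; its class, 46 steps computed alike, has a median of 16%, with eight of ten from 14% to 20%: this step lies at the lower edge of that span. Halved at the median of their reaction energies, -91.5 kcal/mol, these steps show a median of 16% at the saddle points of the more downhill half and of 17% in the other half: in this class the two halves do not part clearly; this step is of the more downhill half. Taken class by class, 87 classes computed alike: the classes' saddle points lie at a median of 27% in the third with the most downhill median reaction energies (-107.9 kcal/mol to -31.5 kcal/mol), 39% in the middle third, 51% in the third at the uphill end (-9.5 kcal/mol to +39.7 kcal/mol); this step's class, at -91.5 kcal/mol, belongs to the first third; for related steps textbooks know this direction, the more downhill the earlier the saddle point, as the Hammond postulate.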